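Question: trace the step below from the reactant end of its path to the product end, and state where the transition state lies and how high the barrier stands.

`COc1cccc([C:6]#[N+:2][N-:4][C:7](C2CC2)=[O:8])c1>>COc1cccc(-[c:6]2[n:2][n:4][c:7](C3CC3)[o:8]2)c1`

The step drawn here, read from left to right, is a ring closure of an N-acyl nitrile imine to a 1,3,4-oxadiazole.

Answer: at the reactant end of the path, C6 bears the phenyl ring and stands in a triple bond to N2. The methoxy group sits on that phenyl ring, meta to C6. N2 carries the formal positive charge and N4 the formal negative charge. N4 is joined to C7, the carbonyl carbon, which bears the cyclopropyl group and a double bond to O8. The atoms C6, N2, N4, C7 and O8 form an open chain, with C6 and O8 at its two termini and no bond between them. Joining the two termini closes a ring. The product is drawn with a five-membered ring holding two nitrogens and one oxygen, and the phenyl and cyclopropyl groups are its substituents. The labels mark atoms of the chain alone, and the phenyl ring and the cyclopropyl ring carry none.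

Bond orders are Wiberg bond orders in the IAO basis. The new bond is C6-O8. In the drawn product, N4-C7 gains double-bond character and C7-O8 drops to a single bond, while C6-N2, drawn triple in the reactant, is a ring bond. What stays open is the place of the transition state on the path and the height of the barrier.

Here the level is B3LYP-D3(BJ)/def2-SVP in the gas phase, energies are told in electronic energy and a barrier is measured from the minimum at the reactant end of the path, save where something else is named. The path has a single stage. The bond to watch along it is C6-O8. At 24% of the stretch of the path in which the bonds change, the electronic energy at B3LYP-D3(BJ)/def2-SVP in the gas phase is 6.0 kcal/mol above the minimum at the reactant end of the path, with C6-O8 at 2.36 Å (bond order 0.18).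

Where does the transition state lie? The transition state comes at 30% of the stretch of the path in which the bonds change.

How high is the barrier? The climb comes out as a barrier of 6.0 kcal/mol above the minimum at the reactant end of the path, in electronic energy at B3LYP-D3(BJ)/def2-SVP in the gas phase, beside a barrier of 4.7 kcal/mol above the minimum at the reactant end of the path, in electronic energy at ωB97M-V/def2-TZVP//B3LYP-D3(BJ)/def2-SVP in the gas phase.

How far has the bond change come at that transition state? Judged by how far the bond change has come at the transition state, 17% (under 40% early, over 60% late), the transition state is early; the per cent of the stretch says where it lies on the way, which is another measure.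

The atoms to look at once more are C6 and O8. At 77% of the stretch of the path in which the bonds change, the electronic energy at B3LYP-D3(BJ)/def2-SVP in the gas phase is 6.8 kcal/mol below the minimum at the reactant end of the path, with C6-O8 at 1.73 Å (bond order 0.74). The point at 77% of that stretch is not the path's end: its energy stands 23.9 kcal/mol above the minimum at the product end of the path. The calculation gives a -30.7 kcal/mol reaction energy between the minima at the two ends of the path, in electronic energy at B3LYP-D3(BJ)/def2-SVP in the gas phase. This step's reaction energy is better taken from ωB97M-V/def2-TZVP, which on the same geometries gives -39.7 kcal/mol.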